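`[CH2:4]=[N+:9]=[N-:1].CCO[C:3]#[CH:7]>>CCO[C:3]1=[CH:7][CH2:4][N:9]=[N:1]1`

`COC(=O)[CH:4]=[N+:9]=[N-:1].CCO[C:3]#[CH:7]>>CCO[C:3]1=[CH:7][C@@H:4](C(=O)OC)[N:9]=[N:1]1`

As drawn, from left to right, either reaction is a 1,3-dipolar cycloaddition of a diazo compound to an alkyne.

The one change between the two structures is on C4: the hydrogen member has two hydrogens there, and in the methoxycarbonyl member one of them is replaced by a methoxycarbonyl group, an ester. The hydrogen member starts from diazomethane, the methoxycarbonyl member from methyl diazoacetate. Each diazo compound is a chain of three atoms, C4, N9 and N1, with a positive charge drawn on N9 and a negative charge on N1. Both take ethoxyacetylene as partner, a terminal alkyne whose C3 carries the ethoxy group and whose C7 carries a hydrogen. Two bonds form: C4-C7 joins the diazo carbon to the alkyne carbon bearing hydrogen, and N1-C3 joins the terminal nitrogen to the carbon bearing the ethoxy group. No bond breaks as drawn. C4-N9 drops to a single bond, and the triple bond C7-C3 is a double bond in the product. The methoxycarbonyl group sits directly on C4, an atom that gains a bond. Each product is a neutral five-membered ring of C3, C7, C4, N9 and N1, with the ethoxy group on C3; in the methoxycarbonyl member's product, C4 carries the ester and one hydrogen.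

A gap is called only where it is larger than 1.0 kcal/mol; for either member a barrier is the height above the separated molecules; both media are asked on one set of geometries, optimised in the gas phase; the kind of energy and the level stay the same throughout: electronic energy, at B3LYP-D3(BJ)/def2-SVP. In the gas phase the calculation gives 14.0 kcal/mol for the hydrogen member and 15.4 kcal/mol for the methoxycarbonyl member, a gap of 1.4 kcal/mol with the hydrogen member as the lower. The barriers in a conductor-like polarizable continuum model of toluene are 14.8 kcal/mol for the hydrogen member and 16.7 kcal/mol for the methoxycarbonyl member; between the two lies a gap of 1.9 kcal/mol, the hydrogen member being the lower. The change from the gas phase to the conductor-like model of toluene moves the hydrogen member's barrier by +0.8 kcal/mol and the methoxycarbonyl member's by +1.3 kcal/mol; the gap between the two, counted as the methoxycarbonyl member's barrier less the hydrogen member's, changes from +1.4 kcal/mol to +1.9 kcal/mol, by 0.5 kcal/mol. For the 326 pairs counted in this class, which 312 reactions make up, barriers move by 0.9 kcal/mol in the median, gaps by 0.3 kcal/mol, each taken without its sign; in eight of ten pairs the gap moves by 0.7 kcal/mol at most; of the 225 pairs whose gap is called in the gas phase, the order is kept in the conductor-like model of toluene by 211, turned round by none and too close to call for 14; this pair is among those counted. When a further pair of the class is taken up, take the gap in the gas phase as the estimate of the gap in the conductor-like model of toluene, usually to within 0.7 kcal/mol; a single barrier is another matter: its median move, 0.9 kcal/mol, is at least twice the gap's, 0.3 kcal/mol; these numbers are on the change of medium alone, not on how true the continuum model is. Worked on this pair: a move of 0.5 kcal/mol, within the 0.7 kcal/mol that eight of ten keep; the order of the two holds, with the hydrogen member the lower in the gas phase as in the conductor-like model of toluene.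

How often such an estimate holds was counted on some computed cases of the class; for further cases it may hold less often.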